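On seeing `c1ccc(-c2[nH]c(C[CH:9]=[CH2:3])nc2-c2ccccc2)cc1.C1CC(CCC1)[C:8]#[N+:2][O-:4]>>C1CCCC([C:8]2=[N:2][O:4][C@@H:9](Cc3nc(c([nH]3)-c3ccccc3)-c3ccccc3)[CH2:3]2)C1`, the forecaster thought that the methylene spacer should insulate the alkene from the imidazole ring, so the ring should have little electronic effect on the transition state. The forecaster saw the structures, the bonds that change, the method and the questions, and no number.

The drawing shows a cycloaddition of a nitrile oxide to a terminal alkene.

Which atoms join? In the substrate C9 bears the methylene link to the imidazole ring, and C3 is the terminal methylene. In the cyclohexyl nitrile oxide C8 carries the cyclohexyl group, and N2 stands between C8 and O4. C3-C8 forms and C9-O4 forms, and in the product these new bonds close a ring through C3, C8, N2, O4 and C9.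

What should the two new bonds look like at the saddle point? The forecaster reasoned that carbon-carbon overlap at the terminal alkene carbon would be favorable. It expected C3-C8 to be the shorter contact and C9-O4 the longer, with the oxygen end remaining farther away.

How high should the barrier be? The forecaster assumed that simple nitrile oxide and alkene pairs would set the base of the estimate. It pictured the partners here held in contact by the aromatic rings and probably by the imidazole nitrogen-hydrogen group near the nitrile oxide oxygen. It reasoned that reaching the transition state would give up part of that stabilization. It concluded that this would raise the barrier relative to a weakly bound pair.

Now the calculation.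

Both energies and geometries were taken from OrbMol v2, which is a neural network potential. The potential imitates ωB97M-V/def2-TZVPD. A small network taught on related steps at the potential's target DFT level corrected geometries and energies alike.

Barriers are counted from the two partners' complex, in gas-phase electronic energy.

The reactants face an activation barrier of 16.5 kcal/mol; the blind guess of 17.0 kcal/mol for the barrier came out 0.5 kcal/mol too high. The step as a whole comes to an energy change of -45.4 kcal/mol, between the path's two minima. Just one starting arrangement and conformer of the partners was followed.

What has become of the bonds inside the two partners? Charges and Wiberg bond orders stem from GFN2-xTB. The partners' own bonds show a C3-C9 bond order of 1.70 in the transition structure, a C8-N2 bond order of 2.12 and an N2-O4 bond order of 1.32. On charge, the substrate has given up electron density at the transition state, and the cyclohexyl nitrile oxide has taken up electron density at the saddle point.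

What of the two bonds that form? The carbon-carbon contact comes with a C3-C8 bond order of 0.27 in the transition state. The geometry gives C3-C8 of length 2.16 Å in the transition state; the guess of 2.23 Å for C3-C8 ended up 0.07 Å too long.

On the oxygen side stand a C9-O4 bond order of 0.17 and C9-O4 measuring 2.35 Å at the saddle. The forecast of 2.38 Å for C9-O4 came out 0.03 Å too long. Not drawn is a hydrogen bond at the start and at the transition state, from a hydrogen on nitrogen of the substrate to O4.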